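`C/[N+:5]([CH2-:6])=[CH:4]/[C:2](C)=O.C[CH:8]=[CH2:1]`

Put a methylseleno group on C8 in place of a methyl group: what does that one swap do to the barrier of this ring closure, and what else changes at the transition state?

The methyl member, as drawn: `C/[N+:5]([CH2-:6])=[CH:4]/[C:2](C)=O.C[CH:8]=[CH2:1]>>C[N:5]1[CH2:6][CH2:1][C@H:8](C)[C@H:4]1[C:2](C)=O`. The methylseleno member, as drawn: `C/[N+:5]([CH2-:6])=[CH:4]/[C:2](C)=O.C[Se][CH:8]=[CH2:1]>>C[Se][C@@H:8]1[C@@H:4]([C:2](C)=O)[N:5](C)[CH2:6][CH2:1]1`.

The dipole `[CH2-:6]/[N+:5](C)=[CH:4]\[C:2](C)=O` is the same molecule in both reactions. Reading it off the labels: N5 carries a formal plus and a methyl group, C6 is a methylene end with a formal minus, and C4 holds the carbonyl carbon C2. The alkene partner brings C8 and C1, with C1 a bare methylene end. In the methyl member the alkene is `[CH2:1]=[CH:8]C`, in the methylseleno member `[CH2:1]=[CH:8][Se]C`. Two bonds form, C4-C8 and C6-C1, and C8-C1 and C4-N5 each drop to a single bond. The product `CC(=O)[C@@H]1[C@@H](C)CCN1C` is a five-membered ring with one nitrogen in it, and the other product, `C[Se][C@H]1CCN(C)[C@@H]1C(C)=O`, has that ring too.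

So where does the change sit? The varied group hangs directly on C8, an atom that gains a bond, and C4 is its partner in C4-C8. The other new bond, C6-C1, reaches C1, the neighbour of C8.

Open points: how far does the barrier move? Does C4-C8, the bond at the substituted carbon, come along differently from one member to the other? Does C6-C1, at the neighbouring carbon? What charge sits on C8 at the saddle point? Where does each step end?

Start with the barrier. Convention for these notes: what follows is electronic energy at ωB97M-V/def2-TZVP on geometries from B3LYP-D3(BJ)/def2-SVP in the gas phase, with each barrier counted from the separated molecules, wherever nothing else is named. Going from the methyl member to the methylseleno member lowers the barrier in electronic energy above the separated molecules at ωB97M-V/def2-TZVP//B3LYP-D3(BJ)/def2-SVP in the gas phase by 3.8 kcal/mol, from 6.7 kcal/mol to 2.9 kcal/mol.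

Now the two transition states, one at a time. The methyl member has an endo transition state, with methyl as the reference group on the alkene, and the C2 carbonyl group is s-cis to the reacting C4-N5 double bond. The methylseleno member has an endo transition state, with methylseleno as the reference group, and the C2 carbonyl group is again s-cis to C4-N5. The bookkeeping for bonds and atoms: the charges are IAO charges and the bond orders are of Wiberg's kind, in the IAO basis, at B3LYP-D3(BJ)/def2-SVP. On position along the path, the transition state is early in both members.

Take C4-C8, the bond at the carbon that carries the group, then C6-C1, then the charges on C4, C6 and C1. The two members are about the same in the share of its change in bond order that C4-C8 has made, the share of its change in bond order that C6-C1 has made, the charge on C4, the charge on C6 and the charge on C1, all at the transition state.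

That leaves C8 itself, the atom with the group on it. The charge on C8 at the transition state of the methyl member, -0.12 e, is more positive than that at the transition state of the methylseleno member, -0.29 e.

Where do the two steps end? The reaction energy in electronic energy between the separate, relaxed molecules of the two sides at ωB97M-V/def2-TZVP//B3LYP-D3(BJ)/def2-SVP in the gas phase for the methylseleno member, -55.3 kcal/mol, is higher than that for the methyl member, -57.3 kcal/mol.

And at the level that supplied the geometries, how do the two barriers stand? The barrier in electronic energy above the separated molecules at B3LYP-D3(BJ)/def2-SVP in the gas phase for the methyl member, 2.7 kcal/mol, is higher than that for the methylseleno member, -1.2 kcal/mol.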